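The ring in which the bonds change here has five atoms, three nitrogens from one partner and two carbons from the other, and the drawn reaction shows where each comes from: `Clc1ccccc1[N:8]=[N+:4]=[N-:9].C1C[CH:1]=[CH:5]O1>>Clc1ccccc1[N:8]1[N:4]=[N:9][C@H:5]2OCC[C@@H:1]12`. The step drawn here, read from left to right, is a 1,3-dipolar cycloaddition of an azide to an alkene.

The azide chain runs N8, N4, N9. N8 carries the benzene ring, and the ring carbon next to that attachment bears the chlorine. N4, in the middle of the chain, holds the formal positive charge, and N9, at its end, holds the formal negative charge. The other partner is a ring of four carbons and one oxygen. Its double bond lies between C1 and C5. C5 is bonded to the ring oxygen, and C1 to a methylene carbon of the ring.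

On the right of the arrow, two new bonds are drawn: N8-C1 and N9-C5. They close a second ring, made up of N8, N4, N9, C5 and C1, which shares C1-C5 with the oxygen ring. In the drawing, C1-C5 drops to a single bond, and N8-N4 drops to a single bond. A double bond stands between N4 and N9 on both sides of the arrow, and the formal charges on N4 and N9 are gone in the product. N8 has three single bonds there, to the benzene ring, to N4 and to C1. C5 bears both the ring oxygen and N9.

By bond order is meant the Wiberg bond order in the IAO basis. The drawing leaves open where the transition state lies, how high the barrier is, and how far the forming bonds have changed at that point. What follows is electronic energy at B3LYP-D3(BJ)/def2-SVP in the gas phase, with each barrier counted from the complex of the two partners, wherever nothing else is named.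

Where on the path does the transition state lie? The transition state comes at 43% of the stretch of the path in which the bonds change. The pairs to look at there are N8 with C1 and N9 with C5. In the calculation, 43% into the stretch of the path in which the bonds change, the electronic energy at B3LYP-D3(BJ)/def2-SVP in the gas phase stands at 20.0 kcal/mol above the complex of the two partners; N8-C1 is 2.16 Å long (bond order 0.32), N9-C5 is 2.12 Å long (0.35).

How high is that barrier? The calculation arrives at a barrier that comes to 20.0 kcal/mol in electronic energy above the complex of the two partners at B3LYP-D3(BJ)/def2-SVP in the gas phase. Beside it stands a barrier that comes to 24.6 kcal/mol in electronic energy above the complex of the two partners at ωB97M-V/def2-TZVP//B3LYP-D3(BJ)/def2-SVP in the gas phase.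

How far have the two forming bonds changed at the transition state? At the transition state the two forming bonds stand, on average, at 35% of their change in bond order; under 40% counts as early and over 60% as late, so it is early; the per cent of the stretch measures something else, the place on the way.

The same two pairs, N8 with C1 and N9 with C5, are then read once more. Next on the path, 76% into the stretch of the path in which the bonds change, the electronic energy at B3LYP-D3(BJ)/def2-SVP in the gas phase stands at 5.7 kcal/mol above the complex of the two partners; N8-C1 is 1.83 Å long (bond order 0.71), N9-C5 is 1.75 Å long (0.76). The path goes on beyond the point at 76% of that stretch: the energy there is still 26.6 kcal/mol above the minimum at the product end of the path. The step as drawn carries a -20.9 kcal/mol reaction energy in electronic energy between the minima at the two ends of the path at B3LYP-D3(BJ)/def2-SVP in the gas phase.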